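Note to self, the step to work through: `N#CC[N:6]=[N+:7]=[N-:9].Clc1ccc(C[C:1]#[CH:3])cc1>>N#CC[n:6]1[n:7][n:9][cH:3][c:1]1Cc1ccc(Cl)cc1`.

On seeing the two structures, the forecaster thought that the three-nitrogen end would close onto the carbon-carbon triple bond in a single transition state. The step drawn here, read from left to right, is a 1,3-dipolar cycloaddition of an azide to an alkyne. Partner A is `N#CC[N:6]=[N+:7]=[N-:9]`, which bears N6, N7 and N9, and partner B is `[CH:3]#[C:1]Cc1ccc(Cl)cc1`, which bears C1 and C3.

Reading the drawing: N7 stands between N6 and N9. N6 carries the cyanomethyl group, C1 carries the chlorobenzyl arm, and C3 carries a hydrogen. N6-C1 and N9-C3 are the two bonds that form, and the ring drawn on the right has five atoms: N6, N7, N9, C3 and C1.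

The forecast started from the contacts. The forecaster reasoned that the chlorobenzyl arm would stand in the way of N6 as it approached C1. It expected N6-C1 to be the longer contact at the transition state. It expected N9-C3, between the bare terminal nitrogen and the hydrogen-bearing carbon, to be the shorter one.

For the height of the barrier, the forecaster argued that both partners would have to bend away from linearity before the new bonds could become productive. It thought that the barrier would mainly reflect this distortion. The cyanomethyl group should pull electron density out of the azide and speed the reaction slightly. The arm on C1 should hinder the approach slightly. From these mild effects the forecaster inferred its figure for the barrier.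

For the look of the transition state, the forecaster pictured both forming bonds roughly midway between first contact and the final ring bond. It judged the transition state central.

Now the calculated structure, one item at a time, with geometry before energies. The optimised saddle point has a single imaginary frequency of 407i cm-1. Of the stretching of the two forming bonds in the imaginary mode, N9-C3 makes up 69%.

On the contact at the substituted nitrogen, the calculation has N6-C1 measuring 2.26 Å at the transition state. The forecast of 2.35 Å for N6-C1 is 0.09 Å longer than the calculated value and counts as a hit.

The contact at the terminal nitrogen is N9-C3 measuring 2.11 Å. The forecast of 2.15 Å for N9-C3 is 0.04 Å longer than the calculated value and counts as a hit.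

In the finished ring the same two bonds end up as N6-C1 measuring 1.37 Å at the product end of the path and N9-C3 measuring 1.36 Å.

Bond orders give a second view of the same contacts. By bond order is meant the Wiberg bond order in the IAO basis, at B3LYP-D3(BJ)/def2-SVP. The new bonds stand at an N6-C1 bond order of 0.23 at the transition state and an N9-C3 bond order of 0.33. The bonds present from the start carry an N6-N7 bond order of 1.45, an N7-N9 bond order of 2.09 and a C1-C3 bond order of 2.53.

How far along is that? N6-C1 has covered 19% of the way to its product bond order, and N9-C3 has covered 24% of the way to its product bond order. The two forming bonds have made 22% of their change in bond order on average. The blind forecast that the transition state would be central does not hold: this is an early transition state.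

Energies next. What follows is electronic energy with zero-point energy at ωB97M-V/def2-TZVP on geometries from B3LYP-D3(BJ)/def2-SVP in the gas phase, with each barrier counted from the separated molecules, wherever nothing else is named. Going from the two open molecules to the closed ring, the calculation has a -71.7 kcal/mol reaction energy in electronic energy with zero-point energy between the separate, relaxed molecules of the two sides at ωB97M-V/def2-TZVP//B3LYP-D3(BJ)/def2-SVP in the gas phase.

The energy at the saddle point can be split up by partner. The 20.5 kcal/mol of electronic energy to distort partner A, the 7.7 kcal/mol of electronic energy to distort partner B and the electronic interaction energy of -18.9 kcal/mol between them add up to the barrier of 9.3 kcal/mol in electronic energy above the separated molecules at B3LYP-D3(BJ)/def2-SVP in the gas phase.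

The number this note is after is a barrier of 17.0 kcal/mol in electronic energy with zero-point energy above the separated molecules at ωB97M-V/def2-TZVP//B3LYP-D3(BJ)/def2-SVP in the gas phase. The blind forecast of 25.0 kcal/mol for the barrier in electronic energy with zero-point energy above the separated molecules at ωB97M-V/def2-TZVP//B3LYP-D3(BJ)/def2-SVP in the gas phase lies 8.0 kcal/mol over the calculated value.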